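We have two molecules on the board, `CC(C)[C:9](C)=[C:6]=O` and `COC(=O)[CH:4]=[O:8]`, and two new bonds to make: C9-C4 forms and C6-O8 forms. C9-C6 drops to a single bond, and C4-O8 drops to a single bond. Let us read the atoms off carefully. C9 carries a methyl group and an isopropyl group and is double-bonded to C6, which also holds a doubly bonded oxygen of its own. C4 carries a hydrogen and the methyl ester group and is double-bonded to O8. In the product `COC(=O)[C@H:4]1[O:8][C:6](=O)[C@@:9]1(C)C(C)C`, the atoms C4, C9, C6 and O8 make up a ring of four atoms.

The saddle point between these structures has the ester carbonyl group s-trans to the reacting C4-O8 double bond. It and the minima on both sides were optimised at B3LYP-D3(BJ)/def2-SVP, and every other level we discuss is a single point on that set of geometries. How high is the barrier at the geometry's own level? What happens to that number at each of the other levels? And what becomes of the reaction energy?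

We need a convention before we write any energy down: what follows is electronic energy at B3LYP-D3(BJ)/def2-SVP in the gas phase wherever nothing else is named, with each barrier counted from the separated molecules.

We take the shifts one at a time, beginning with the two levels whose names open like that of the geometry's own level. In electronic energy in the gas phase, the change from B3LYP-D3(BJ)/def2-SVP to B3LYP/6-31G(d)//B3LYP-D3(BJ)/def2-SVP raises the barrier, counted from the separated molecules, by 7.9 kcal/mol. The second of that pair comes next: in electronic energy in the gas phase, the change from B3LYP-D3(BJ)/def2-SVP to B3LYP-D3(BJ)/def2-TZVP//B3LYP-D3(BJ)/def2-SVP raises the barrier, counted from the separated molecules, by 3.7 kcal/mol. Now the basis set stays and the method changes: in electronic energy in the gas phase, the change from B3LYP-D3(BJ)/def2-SVP to PBE0-D3(BJ)/def2-SVP//B3LYP-D3(BJ)/def2-SVP lowers the barrier, counted from the separated molecules, by 1.7 kcal/mol. Last, we change method and basis set at once: in electronic energy in the gas phase, the change from B3LYP-D3(BJ)/def2-SVP to ωB97M-V/def2-TZVP//B3LYP-D3(BJ)/def2-SVP raises the barrier, counted from the separated molecules, by 4.4 kcal/mol.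

What, then, are the barriers themselves? Keeping the structures of the saddle point and of the minima on both sides as B3LYP-D3(BJ)/def2-SVP gave them, the barrier in electronic energy above the separated molecules in the gas phase is 18.4 kcal/mol at B3LYP-D3(BJ)/def2-SVP, 26.3 kcal/mol at B3LYP/6-31G(d), 22.1 kcal/mol at B3LYP-D3(BJ)/def2-TZVP, 16.7 kcal/mol at PBE0-D3(BJ)/def2-SVP and 22.8 kcal/mol at ωB97M-V/def2-TZVP.

Now we turn to the two ends of the step, and we keep the same order of levels. The calculation has a reaction energy in electronic energy between the separate, relaxed molecules of the two sides at B3LYP-D3(BJ)/def2-SVP in the gas phase that comes to -39.8 kcal/mol. Next on the board we write a reaction energy in electronic energy between the separate, relaxed molecules of the two sides at B3LYP/6-31G(d)//B3LYP-D3(BJ)/def2-SVP in the gas phase that comes to -31.9 kcal/mol and a reaction energy in electronic energy between the separate, relaxed molecules of the two sides at B3LYP-D3(BJ)/def2-TZVP//B3LYP-D3(BJ)/def2-SVP in the gas phase that comes to -32.3 kcal/mol. The remaining pair on our list are a reaction energy in electronic energy between the separate, relaxed molecules of the two sides at PBE0-D3(BJ)/def2-SVP//B3LYP-D3(BJ)/def2-SVP in the gas phase that comes to -48.0 kcal/mol and a reaction energy in electronic energy between the separate, relaxed molecules of the two sides at ωB97M-V/def2-TZVP//B3LYP-D3(BJ)/def2-SVP in the gas phase that comes to -40.3 kcal/mol.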